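Student: When people quote "the barrier" of a step, which number do they actually mean?

Tutor: Let us take one step and read it slowly: `C[C:3]([CH3:9])=[C:7](C)[CH-:6][N+:4]#[C:10]c1ccc(F)cc1>>C[C:3](=[CH2:9])/[C:7](C)=[CH:6]\[N:4]=[CH:10]\c1ccc(F)cc1` On the left, C10 carries a fluorophenyl ring and is triply bonded to N4, the atom with the positive charge. N4 is joined to C6, the carbon with the negative charge. C6 stands next to C7, which bears a methyl group and a double bond to C3. C3 bears a second methyl group and also the methyl carbon C9, which holds H9.

Comparing the two sides, H9-C9 breaks and H9-C10 forms. In the same step, C9-C3 rises to a double bond, C7-C6 rises to a double bond, C3-C7 drops to a single bond, and N4-C10 drops to a double bond.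

The step drawn here, read from left to right, is a [1,6] shift of hydrogen from a methyl group, cis to the dipole on the far carbon of the vinyl group, to the nitrile carbon of a C-vinyl nitrile ylide, giving a 2-azatriene.

How high is the barrier of this step? Does the number stay put when the kind of energy changes? From which point is it counted? Every number below belongs to one and the same saddle point.

For everything that comes now, energies are given in electronic energy at ωB97M-V/def2-TZVP//B3LYP-D3(BJ)/def2-SVP in the gas phase and a barrier is counted from the reactant at its lowest located minimum, unless something else is named. Our starting value is a barrier of 14.7 kcal/mol above the reactant at its lowest located minimum, in electronic energy at ωB97M-V/def2-TZVP//B3LYP-D3(BJ)/def2-SVP in the gas phase.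

Now go through the kinds of energy in turn. Next on the ladder comes a barrier of 12.4 kcal/mol above the reactant at its lowest located minimum, in electronic energy with zero-point energy at ωB97M-V/def2-TZVP//B3LYP-D3(BJ)/def2-SVP in the gas phase. Enthalpy is the following kind, with a barrier of 11.5 kcal/mol above the reactant at its lowest located minimum, in enthalpy at ωB97M-V/def2-TZVP//B3LYP-D3(BJ)/def2-SVP in the gas phase. Then the calculation reaches a barrier of 14.5 kcal/mol above the reactant at its lowest located minimum, in free energy (harmonic, 1 atm) at ωB97M-V/def2-TZVP//B3LYP-D3(BJ)/def2-SVP in the gas phase. A separate treatment of the low modes gives a barrier of 13.7 kcal/mol above the reactant at its lowest located minimum, in free energy (low modes after Grimme, 1 atm) at ωB97M-V/def2-TZVP//B3LYP-D3(BJ)/def2-SVP in the gas phase.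

One choice remains for a free energy. A standard state names the pressure or concentration at which each species is taken to stand when its free energy is counted. Changing that choice, the harmonic treatment shows a barrier of 14.5 kcal/mol above the reactant at its lowest located minimum, in free energy (harmonic, 1 M) at ωB97M-V/def2-TZVP//B3LYP-D3(BJ)/def2-SVP in the gas phase. The low-mode treatment comes to a barrier of 13.7 kcal/mol above the reactant at its lowest located minimum, in free energy (low modes after Grimme, 1 M) at ωB97M-V/def2-TZVP//B3LYP-D3(BJ)/def2-SVP in the gas phase.

Now the zero of the count. A single molecule goes in, so there are no separate partners to consider. The minimum at the reactant end of the path is a starting point of its own, and counting from there the step has a barrier of 13.4 kcal/mol above the minimum at the reactant end of the path, in electronic energy at ωB97M-V/def2-TZVP//B3LYP-D3(BJ)/def2-SVP in the gas phase.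

Where does the step lead? The path ends at `C=C(C)/C(C)=C\N=C\c1ccc(F)cc1`. The step shows a reaction energy that comes to -21.8 kcal/mol between the minima at the two ends of the path, in electronic energy at B3LYP-D3(BJ)/def2-SVP in the gas phase. The step has a reaction energy that comes to -26.6 kcal/mol between the minima at the two ends of the path, in electronic energy at ωB97M-V/def2-TZVP//B3LYP-D3(BJ)/def2-SVP in the gas phase.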